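Bonds to make in `[CH:3]#[N+:2][CH2-:8].CCC[C:5]#[N:4]>>CCC[C:5]1=[N:4][CH2:8][N:2]=[CH:3]1`: C3-C5 and C8-N4. The step drawn here, read from left to right, is a 1,3-dipolar cycloaddition of a nitrile ylide to a nitrile. Left side, the ylide `[CH:3]#[N+:2][CH2-:8]`: a chain of three atoms, with C3 at one end, N2 in the middle and C8 at the other end. C3 carries one hydrogen and a triple bond to N2, and N2 bears the formal plus charge. C8 is a methylene end with the formal minus charge. The partner `CCC[C:5]#[N:4]` is butanenitrile: C5 carries a propyl chain and a triple bond to N4, and N4 has no other neighbour. Right side, `CCC[C:5]1=[N:4][CH2:8][N:2]=[CH:3]1` is a neutral five-membered ring of three carbons and two nitrogens. Nothing has to break outright on the way across. C5-N4 is a double bond on the product side, and the ylide's triple bond is double there too. C8 stands between N2 and N4, with its two hydrogens on it. Both levels are run on one set of geometries, from B3LYP-D3(BJ)/def2-SVP; reaction energies are differences between the separate, relaxed molecules of the two sides; the comparison is of electronic energies in the gas phase. This step's reaction energy reads -59.9 kcal/mol at B3LYP-D3(BJ)/def2-SVP and -62.3 kcal/mol at ωB97M-V/def2-TZVP: a shift of -2.4 kcal/mol. For this class (39 counted steps), shifts run from -3.7 kcal/mol to -2.3 kcal/mol in eight cases of ten, with a median of -2.9 kcal/mol; among those counted, this step lies inside that span. On a further step of the class, the estimate of the reaction energy at ωB97M-V/def2-TZVP is the value at B3LYP-D3(BJ)/def2-SVP less 2.9 kcal/mol, with a margin of 0.8 kcal/mol, that span's farthest reach from its median; such a margin covers the move from one level to the other and says nothing of the error left at the second. Applied to this step, the rule turns -59.9 kcal/mol into -62.8 kcal/mol (less 2.9 kcal/mol); the calculation at ωB97M-V/def2-TZVP has -62.3 kcal/mol, 0.5 kcal/mol away, inside the margin.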